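Notes to self on the loss of ethylene from `[CH3:3][CH2:6][O:1][C:4]1=[N:5]C1`. The forecaster thought at once of a cyclic hydrogen shift with fragmentation. Reading the drawing for myself: the ethoxy group hangs on C4 through O1, C4 is doubly bonded to the ring nitrogen N5, and the far methyl carbon C3 carries H3. Written with labels, the step is `C1[N:5]=[C:4]1[O:1][CH2:6][CH3:3]>>C1[NH:5][C:4]1=[O:1].[CH2:3]=[CH2:6]`. N5-H3 forms. C3-H3 breaks, and C6-O1 breaks. In the drawing C6-C3 rises to a double bond and C4-O1 rises to a double bond, whereas C4-N5 drops to a single bond. The products are `[O:1]=[C:4]1C[NH:5]1` and `[CH2:3]=[CH2:6]`. The reacting atoms N5, C4, O1, C6, C3 and H3 form a ring of six at the transition state.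

Now the forecast, kept short. The forecaster reasoned that this is the nitrogen counterpart of the thermal elimination from an ethyl ester. It expected a costly climb, because a carbon-oxygen bond and a carbon-hydrogen bond would both have to go in one step with hardly any charge stabilisation. The forecaster thought nitrogen would accept the hydrogen more readily than a carbonyl oxygen would, so the barrier should come out a bit under that of a plain ester. The forecaster argued that turning the ring double bond into a single one should help the reaction along somewhat. The forecaster assumed that the ethyl group, with no substituent on it, would give the cleavage at oxygen no extra push. For the geometry it expected C6-O1 to be clearly stretched and N5-H3 to be still clearly longer than a finished bond. Such a balanced geometry should, in the forecaster's view, make a central transition state.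

On to the calculation, geometry before energy. For reference, the starting structure has C6-O1 at 1.45 Å at the reactant end of the path and C3-H3 at 1.10 Å. The optimised saddle point has N5-H3 at 1.40 Å at the transition state, against N5-H3 at 1.02 Å at the product end of the path. The blind forecast of 1.35 Å for N5-H3 at the transition state came out 0.05 Å too short, which counts as a hit. The bond to oxygen comes next, with C6-O1 at 2.04 Å. The forecast of 2.05 Å for C6-O1 came out 0.01 Å too long, which counts as a hit. The third reacting bond shows C3-H3 at 1.31 Å. The saddle point has a single imaginary frequency of 1154i cm-1. Within that mode N5-H3 makes up 49% of the stretching of the three forming and breaking bonds in the imaginary mode, and C6-O1 makes up 1% of the stretching of the three forming and breaking bonds in the imaginary mode.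

A convention for the energies: the level is ωB97M-V/def2-TZVP//B3LYP-D3(BJ)/def2-SVP in the gas phase and the energies are given in electronic energy, unless something else is named; a barrier is counted from the minimum at the reactant end of the path. Two other functionals are worth keeping beside the main one. On the same structures I have a barrier of 43.4 kcal/mol in electronic energy above the minimum at the reactant end of the path at B3LYP-D3(BJ)/def2-SVP in the gas phase. Then there is a barrier of 50.8 kcal/mol in electronic energy above the minimum at the reactant end of the path at M06-2X/def2-TZVP//B3LYP-D3(BJ)/def2-SVP in the gas phase. The value to remember is a barrier of 48.6 kcal/mol in electronic energy above the minimum at the reactant end of the path at ωB97M-V/def2-TZVP//B3LYP-D3(BJ)/def2-SVP in the gas phase. The blind forecast of 44.0 kcal/mol for the barrier in electronic energy above the minimum at the reactant end of the path at ωB97M-V/def2-TZVP//B3LYP-D3(BJ)/def2-SVP in the gas phase came out 4.6 kcal/mol too low. The whole step comes with an 8.4 kcal/mol reaction energy in electronic energy between the minima at the two ends of the path at ωB97M-V/def2-TZVP//B3LYP-D3(BJ)/def2-SVP in the gas phase. Also, the path runs in one stage.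

What remains is how far the bonds have come at the saddle point. One more convention: the bond orders are of Wiberg's kind, in the IAO basis and the charges are IAO charges, at B3LYP-D3(BJ)/def2-SVP. Bond by bond, N5-H3 has covered 41% of the way to its product bond order at the transition state, and C3-H3 has covered 48% of the way to its product bond order. For the bond to oxygen, C6-O1 has covered 61% of the way to its product bond order. Over the set, on average the three forming and breaking bonds stand at 50% of their change in bond order. Where that puts the saddle point on the path: the blind forecast that the transition state would be central holds: this is a central transition state.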